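`[CH2:1]=[S+:7][O-:6].C[C:5](C)=[CH:4]c1ncco1`

The ring in which the bonds change has five atoms at the saddle point: C1, S7, O6, C5 and C4. They come from the reaction `[CH2:1]=[S+:7][O-:6].C[C:5](C)=[CH:4]c1ncco1>>C[C:5]1(C)[O:6][S:7][CH2:1][C@@H:4]1c1ncco1`, and the transition state is endo.

What does each partner bring to that ring? `[CH2:1]=[S+:7][O-:6]` brings a chain of three atoms. C1 is a methylene end, doubly bonded to S7; S7 bears a positive formal charge, and O6, singly bonded to S7, bears a negative one. `C[C:5](C)=[CH:4]c1ncco1` brings two atoms, C4 and C5, joined by a double bond. C5 carries two methyl groups. C4 carries one hydrogen and the oxazole ring, joined through the ring carbon that stands between nitrogen and oxygen. No bond of the oxazole ring changes in this step.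

Which new bonds close the ring? Two bonds form, C1-C4 and O6-C5, in the same step. So the methylene end C1 joins C4, the carbon with the oxazole ring, and O6 joins C5, the carbon with the two methyl groups.

What becomes of the old bonds? C1-S7 drops to a single bond, and C4-C5 drops to a single bond. S7-O6 is drawn single on both sides of the arrow. S7 then has two single bonds, to O6 and C1, and the product shows no formal charge on S7 or O6.

What does the product look like? `C[C:5]1(C)[O:6][S:7][CH2:1][C@@H:4]1c1ncco1` has a ring that runs from C5 through O6, S7, C1 and C4 back to C5. C5 keeps its two methyl groups. C4 keeps its hydrogen and the oxazole ring, and with C1 and C5 beside them it carries four different groups, drawn as one configuration at that stereocentre.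

How high is the barrier of this step?

No structure was relaxed in a solvent: each number there rests on single points at the gas-phase geometries and is set against the gas phase; energies are electronic, at B3LYP-D3(BJ)/def2-SVP, the barrier counted from the complex of the two partners; 0.5 kcal/mol or less counts as about the same. The calculation finds for this step a barrier of 16.5 kcal/mol in the gas phase.

In acetonitrile the conductor-like model raises the barrier by 0.3 kcal/mol and SMD lowers it by 0.3 kcal/mol: both count as about the same as in the gas phase. In toluene the conductor-like model raises the barrier by 0.2 kcal/mol and SMD lowers it by 0.1 kcal/mol: both count as about the same as in the gas phase. Acetonitrile and toluene leave the barrier about where the other does, 0.1 kcal/mol apart, both in the conductor-like model.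

The charges are IAO charges. The labelled atoms are C1, S7 and O6 of the three-atom chain and C4 and C5 of the former double bond, and the bonds that change at them are C1-C4, O6-C5, C1-S7, C4-C5 and S7-O6. At the transition state the labelled atoms bear 0.41 e less charge, signs aside, than at the reactant end of the path. Of every 100 steps computed alike whose labelled atoms bear over 0.10 e less charge, signs aside, at the transition state, acetonitrile in the conductor-like model lowers the barrier in 30, leaves it about the same in 35 and raises it in 35: this step is one of the 35 with about the same barrier; in SMD acetonitrile leaves this step's barrier about the same. Oxidised sulfur needs a larger basis than def2-SVP. With the geometries unchanged, a better level, ωB97M-V/def2-TZVP, gives this step a gas-phase barrier of 24.1 kcal/mol.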